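Look at the drawn structures, and you will see where the action sits: `c1cccc(Oc2ccc(cc2)C(=O)c2cc(Cc3ccc(F)cc3)c(O)c(OC[CH:1]=[CH2:8])[c:4]2)c1>>c1(ccc(cc1)Oc1ccccc1)C(c1cc(c(c2OC[CH:1][CH2:8][c:4]12)O)Cc1ccc(F)cc1)=O`. C4 is a carbon of the central benzene ring and carries the unpaired electron. One neighbour of C4 bears the benzoyl group, and the other bears the allyl ether oxygen. C1 and C8 are the two alkene carbons of that allyl group, and C8 is its terminal methylene. What has to change? C8-C4 forms, C8-C1 drops to a single bond, and the unpaired electron appears on C1. The change drawn is a closure of a six-membered ring by an aryl radical at an allyl group.

What could you forecast from the structures alone? The forecaster reasoned that an in-plane radical at C4 would be highly reactive. The new carbon-carbon bond should be much stronger than the lost pi bond, so the transition state should come early. The forecaster argued that the tether of oxygen and methylene would have to bend for C8 to reach the radical orbital, and that this awkward geometry would add to the barrier. It expected the forming bond to remain long, though the tether should pull it slightly shorter than in an addition between separate molecules.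

Now to the calculation. The neural network potential OrbMol v2 yielded both geometries and energies. Keep in mind the setting: gas-phase electronic energy, with barriers counted from the reactant-side minimum.

What do you see in the alkene? The reactant has C8-C1 at 1.32 Å at the path's start. And at the saddle point? The computed structure has C8-C4 of length 2.38 Å in the transition structure, with C8-C1 measuring 1.34 Å in the transition state. The guess of 2.30 Å for C8-C4 turned out 0.08 Å too short. Compare C8-C4 at 1.51 Å at the path's product end, alongside C8-C1 at 1.48 Å at the product end.

How high is the climb? The calculation puts it as a 5.5 kcal/mol barrier. The blind guess of 8.5 kcal/mol for the barrier ended up 3.0 kcal/mol too high. And the energy of the whole step? You are looking at a reaction energy of -40.2 kcal/mol from one end of the path to the other. The path started from a single initial conformer. The potential stands in for ωB97M-V in def2-TZVPD.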